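Put yourself where the forecaster stood. It could see the structures, the bonds that change, the level and the medium; what it could not see was any number of the calculation. Now read the drawing with me: `[CH:9]#[N+:2][NH-:1].C[C:7](C)=[CH:3]C1CCC1>>C[C:7]1(C)[CH:9]=[N:2][NH:1][C@@H:3]1C1CCC1`. The step drawn here, read from left to right, is a 1,3-dipolar cycloaddition of a nitrile imine to an alkene. Partner A is `[CH:9]#[N+:2][NH-:1]`, which bears N1, N2 and C9, and partner B is `C[C:7](C)=[CH:3]C1CCC1`, which bears C3 and C7.

Follow the labels. C9 is the carbon end of partner A and carries one hydrogen. It is bonded to N2, which bears a formal positive charge, and N2 is bonded to N1, the nitrogen end with a hydrogen and a formal negative charge. In partner B the double bond joins C7, which carries two methyl groups, to C3, which carries the cyclobutyl group. Two bonds form, C9-C7 and N1-C3. What do you get? The product holds a five-membered ring.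

What would you say from that alone? The forecaster reasoned that this pairing of ends would be the demanding one. It argued that C9 would have to reach the methyl-bearing C7 and that this approach would cost energy. The forecaster expected N1 to reach C3 with less trouble, and it expected N1-C3 to be the shorter of the two forming distances at the transition state, with C9-C7 the longer. And the barrier? The forecaster reasoned that a parent nitrile imine would be a reactive partner for an unsubstituted alkene, and that the methyl groups and the cyclobutyl group would raise the barrier above that. What of the look of the transition state? The forecaster expected it to be early, since it judged that bonding would have developed to a small degree and that the alkene would be slightly pyramidalised.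

Now the calculation. How many stages does the path have? The path has a single stage. Its transition state carries a single imaginary frequency of 385i cm-1. At that point the reacting atoms form a ring of five atoms.

Take the carbon-carbon contact. The optimised structure has C9-C7 at 2.27 Å at the transition state, and the forecast of 2.50 Å for C9-C7 turned out 0.23 Å too long. Now the contact from nitrogen to carbon: the calculation places N1-C3 at 2.47 Å. The forecast of 2.20 Å for N1-C3 turned out 0.27 Å too short. For scale, the finished ring has C9-C7 at 1.52 Å at the product end of the path and N1-C3 at 1.47 Å.

By bond order is meant the Wiberg bond order in the IAO basis, by charge the IAO charge, at B3LYP-D3(BJ)/def2-SVP. Look at the bonds already present in the partners: the transition state has a bond order of 2.10 for C9-N2 at the transition state, a bond order of 1.60 for C7-C3 and a bond order of 1.47 for N2-N1. The two new contacts show a bond order of 0.26 for C9-C7 and a bond order of 0.21 for N1-C3. How far along is that? C9-C7 stands at 27% of its change in bond order, and N1-C3 stands at 21% of its change in bond order. The two forming bonds have made 24% of their change in bond order on average. The blind forecast that the transition state would be early holds: the saddle point is early.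

Energy comes next. Here the level is ωB97M-V/def2-TZVP//B3LYP-D3(BJ)/def2-SVP in the gas phase, energies are told in electronic energy and a barrier is measured from the complex of the two partners, save where something else is named. What does it cost to bend each partner into shape? The electronic distortion energy of partner B at B3LYP-D3(BJ)/def2-SVP in the gas phase, 6.4 kcal/mol, is smaller than that of partner A, 12.4 kcal/mol. Set against that cost stands an electronic interaction energy of -11.9 kcal/mol between the two distorted partners at the transition state at B3LYP-D3(BJ)/def2-SVP in the gas phase. The 12.4 kcal/mol of electronic energy to distort partner A, the 6.4 kcal/mol of electronic energy to distort partner B and the electronic interaction energy of -11.9 kcal/mol between them add up to the barrier of 6.9 kcal/mol in electronic energy above the separated molecules at B3LYP-D3(BJ)/def2-SVP in the gas phase. Which orbital pairing has the narrower gap? The gap from the HOMO of partner B to the LUMO of partner A at B3LYP-D3(BJ)/def2-SVP, 5.6 eV, is smaller than the gap from the HOMO of partner A to the LUMO of partner B at B3LYP-D3(BJ)/def2-SVP, 7.0 eV. Over the whole step, the calculation arrives at a reaction energy of -62.9 kcal/mol between the minima at the two ends of the path, in electronic energy at ωB97M-V/def2-TZVP//B3LYP-D3(BJ)/def2-SVP in the gas phase. And how high is the climb? The calculated answer is a barrier that comes to 15.4 kcal/mol above the complex of the two partners, in electronic energy at ωB97M-V/def2-TZVP//B3LYP-D3(BJ)/def2-SVP in the gas phase. The blind forecast of 15.0 kcal/mol for the barrier in electronic energy above the complex of the two partners at ωB97M-V/def2-TZVP//B3LYP-D3(BJ)/def2-SVP in the gas phase turned out 0.4 kcal/mol too low, which counts as a hit.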